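In `c1coc([C:8](/[CH:5]=[CH:1]\[CH:6]=[CH2:11])=[CH:7]/[CH:9]=[CH2:10])n1>>c1coc([C:8]2=[CH:5]/[CH:1]=[CH:6]\[CH2:11][CH2:10]/[CH:9]=[CH:7]\2)n1`, the two carbons that must join, C11 and C10, are the unsubstituted methylene ends of one open chain. The chain carries one group, an oxazole ring, bound to C8 through the ring carbon between oxygen and nitrogen. C8 stands inside the chain: C7 and C9 link it to C10, while C5, C1 and C6 link it to C11. Neither reacting atom, then, carries the ring or stands next to it. The drawing shows one new bond, C11-C10. The product as drawn holds an eight-membered carbon ring. The drawn double bonds also shift: C11-C6, C1-C5, C8-C7 and C9-C10 each drops to a single bond, while C6-C1, C5-C8 and C7-C9 each rises to a double bond. The oxazole ring is drawn alike on both sides.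

As drawn, from left to right, this step is an 8 pi electrocyclic ring closure of an octatetraene. The barrier is counted from the lowest conformer of the tetraene; the reactant end of the computed path is a coiled form of the chain that lies above that conformer, so a height counted from that end is smaller and is not the barrier of the reaction.

Throughout what comes next, charges are IAO charges and bond orders are Wiberg bond orders in the IAO basis, at B3LYP-D3(BJ)/def2-SVP. Several questions stay open. How long is the new bond at the saddle point, and how far has it come? What do the chain bonds look like there, at the carbon bearing the ring and toward the methylene ends? Do those two ends differ in charge? How high is the climb, and where does the step end?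

The optimised saddle point has C11-C10 at 2.35 Å at the transition state, against C11-C10 at 1.53 Å at the product end of the path. The saddle point is early. This structure shows a C11-C10 bond order of 0.29 at the transition state, and C11-C10 has covered 27% of the way to its product bond order.

At the carbon that bears the ring, the two chain bonds carry a C5-C8 bond order of 1.27 and a C8-C7 bond order of 1.43. Toward the methylene ends, the same structure has a C11-C6 bond order of 1.56 and a C9-C10 bond order of 1.54.

On the charges of the joining carbons, the calculation places a charge of -0.26 e on C11 at the reactant end of the path beside a charge of -0.24 e on C11 at the transition state. The other end has a charge of -0.25 e on C10 at the reactant end of the path beside a charge of -0.24 e on C10 at the transition state.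

Now the energies: the level is ωB97X-D/def2-TZVP//B3LYP-D3(BJ)/def2-SVP in the gas phase, the energies are given in electronic energy with zero-point energy and a barrier is counted from the reactant at its lowest located minimum, unless something else is named. The climb comes out as a 17.1 kcal/mol barrier in electronic energy with zero-point energy above the reactant at its lowest located minimum at ωB97X-D/def2-TZVP//B3LYP-D3(BJ)/def2-SVP in the gas phase.

Does a surrounding continuum alter that climb?

The barrier, counted from the reactant at its lowest located minimum, moves by 0.3 kcal/mol on the way from the gas phase into the SMD (solvation model based on density) continuum model of acetonitrile, at B3LYP-D3(BJ)/def2-SVP, in electronic energy: the two values count as about the same.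

Where, then, does the step end? The ring closure comes with a reaction energy that comes to -13.1 kcal/mol in electronic energy with zero-point energy between the reactant and the product, each at its lowest located minimum at ωB97X-D/def2-TZVP//B3LYP-D3(BJ)/def2-SVP in the gas phase.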